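`CC(C)(C)O[C:2]1=[CH:6][C:3](=O)[C:9]1(C)C`

Which bonds have to be made and broken here? Keep your eye on C3-C9, C3-C6, C2-C9 and C6-C2 as you read this reaction: `CC(C)(C)O[C:2]1=[CH:6][C:3](=O)[C:9]1(C)C>>CC(C)(C)O[C:2]([CH:6]=[C:3]=O)=[C:9](C)C`. The step drawn here, read from left to right, is an electrocyclic ring opening of a cyclobutenone to a vinylketene.

What do you have on the left? You have a four-membered carbon ring whose members run C2, C6, C3, C9 and back to C2. C2 and C6 share the ring's double bond. C3 is the carbonyl carbon, with its oxygen doubly bonded outside the ring. C9 is the saturated ring atom, bonded to both C2 and C3.

And what does each of these atoms carry? C2 carries a tert-butoxy group, attached through its oxygen. C6 carries one hydrogen. C9 carries two methyl groups. So the carbonyl carbon C3 has C6 on one side and the fully substituted C9 on the other.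

Now read across the arrow. Which ring bond is lost? C3-C9 breaks, and the ring is gone: you are left with an open chain, and no bond forms between atoms that were unbonded on the left. What becomes of the other three bonds? C3-C6 rises to a double bond, so C3 now bears two double bonds, one to C6 and one to its oxygen. C2-C9 rises to a double bond, so a new alkene joins the carbon bearing the tert-butoxy group to the carbon bearing the two methyl groups. C6-C2 drops to a single bond, and that link connects the alkene to the ketene unit, with the hydrogen still on C6.

Geometries from B3LYP-D3(BJ)/def2-SVP; on them electronic energies in the gas phase, barriers from the reactant at its lowest located minimum. The barrier of this step: 28.5 kcal/mol at B3LYP/def2-SVP; 27.4 kcal/mol at B3LYP-D3(BJ)/def2-SVP; the move, -1.1 kcal/mol. Over 578 steps of the class, computed alike, that change has a median of -0.5 kcal/mol; its middle eight tenths run from -1.3 kcal/mol to +0.1 kcal/mol: this step lies inside that span. Between B3LYP/def2-SVP and B3LYP-D3(BJ)/def2-SVP the class's median move is small, -0.5 kcal/mol: on a next step of this class computed alike it is the allowance that counts: 0.8 kcal/mol around the barrier at B3LYP/def2-SVP with the median added, as in eight of ten or more of these steps. On this step itself 28.5 kcal/mol with the median added gives 28.0 kcal/mol, 0.6 kcal/mol from the 27.4 kcal/mol at B3LYP-D3(BJ)/def2-SVP: within that allowance.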